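`Cc1ccc([C@H:8]([CH2:2][CH:6]=[CH2:9])[CH:7]=[CH2:5])cc1`

Notes on this step, starting from the drawing. C8 carries the aryl ring, a benzene ring with a methyl group at the opposite position, plus one hydrogen. Its other neighbours are C2, a methylene, and C7, an alkene carbon. C2 is joined to C6, which is double-bonded to C9, and C7 is double-bonded to C5. So C9 and C5 are both bare methylene ends, and the aryl ring sits right on the sigma bond that goes. The drawn product has a cis double bond C8-C7 next to the ring.

The whole step: `Cc1ccc([C@H:8]([CH2:2][CH:6]=[CH2:9])[CH:7]=[CH2:5])cc1>>Cc1ccc(/[CH:8]=[CH:7]\[CH2:5][CH2:9][CH:6]=[CH2:2])cc1`.

C9-C5 forms and C2-C8 breaks. C6-C2 rises to a double bond, as does C8-C7; C9-C6 drops to a single bond, as does C7-C5.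

The step drawn here, read from left to right, is a Cope rearrangement.

At the transition state the reacting atoms form a ring of six atoms in a chair.

From the structures one would expect no intermediate, and a path that should run in one stage. The forecaster reasoned that the aryl ring on C8 would stabilize radical-like character at that carbon. It reasoned that C2-C8 would therefore break ahead of the forming of C9-C5. The same ring should also take something off the barrier of the unsubstituted hexadiene. The forecaster thought that the cis geometry at C8-C7 would give part of that gain back in the chair. The forecaster judged the net barrier from those two effects. The forecaster concluded that the balance between the two sigma bonds should keep the transition state central.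

For the bonds, the charges are IAO charges and the bond orders are of Wiberg's kind, in the IAO basis. For the energies, unless the sentence names something else, read every energy as electronic energy at B3LYP-D3(BJ)/def2-SVP in the gas phase and every barrier as measured from the minimum at the reactant end of the path.

Watch C9-C5 and C2-C8: 3% into the stretch of the path in which the bonds change, the electronic energy at B3LYP-D3(BJ)/def2-SVP in the gas phase stands at 12.2 kcal/mol above the minimum at the reactant end of the path; C9-C5 is 2.65 Å long (bond order 0.05), C2-C8 is 1.61 Å long (0.91).

Where does the transition state lie? The transition state is reached at 50% of the stretch of the path in which the bonds change. The blind forecast that the transition state would be central holds: judged by how far the bond changes have come at the transition state, 48% on average (under 40% early, over 60% late), the transition state is central; the per cent of the stretch says where it lies on the way, which is another measure.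

The climb to that saddle point comes out as a barrier of 38.6 kcal/mol at ωB97M-V/def2-TZVP//B3LYP-D3(BJ)/def2-SVP in the gas phase, in electronic energy, above the minimum at the reactant end of the path. The path's own barrier is a barrier of 31.4 kcal/mol at B3LYP-D3(BJ)/def2-SVP in the gas phase, in electronic energy, above the minimum at the reactant end of the path. The blind forecast of 30.0 kcal/mol for the barrier in electronic energy above the minimum at the reactant end of the path at B3LYP-D3(BJ)/def2-SVP in the gas phase was 1.4 kcal/mol too low, which counts as a hit.

How many stages does the path run in? The blind forecast that the path would run in one stage holds: the path runs in one stage.

Do C2-C8 and C9-C5 change together or one after the other? C2-C8 has made half of its change by 46% of the stretch of the path in which the bonds change, and C9-C5 has made half of its change by 56% of that stretch. The blind forecast that C2-C8 would change before C9-C5 along the path has the numbers leaning in its favour: they put C2-C8 ahead, though not by enough on every measure for a firm call.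

Now C9-C5 and C2-C8 once more: 97% into the stretch of the path in which the bonds change, the electronic energy at B3LYP-D3(BJ)/def2-SVP in the gas phase stands at 9.1 kcal/mol above the minimum at the reactant end of the path; C9-C5 is 1.61 Å long (bond order 0.93), C2-C8 is 2.61 Å long (0.05).

The path goes on beyond the point at 97% of that stretch: the energy there is still 12.9 kcal/mol above the minimum at the product end of the path. The step as a whole has a reaction energy of -3.8 kcal/mol at B3LYP-D3(BJ)/def2-SVP in the gas phase, in electronic energy, between the minima at the two ends of the path.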